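`COc1ccc([C:1](=[O:2])[SiH3:5])cc1`

Which quantity changes along with the barrier when the group on C1 is swapped and silicon still has to cross from carbon to oxygen?

I start with what every member shares, and I take one member as my drawing: `COc1ccc([C:1](=[O:2])[SiH3:5])cc1>>COc1ccc([C:1][O:2][SiH3:5])cc1`. The reactant `COc1ccc([C:1](=[O:2])[SiH3:5])cc1` has a carbonyl carbon, C1, with O2 double-bonded to it and Si5 bonded to it. The product `COc1ccc([C:1][O:2][SiH3:5])cc1` has Si5 on O2, and C1 is left with two bonds as drawn. Si5-O2 forms. Si5-C1 breaks. C1-O2 drops to a single bond. The three hydrogens on silicon stay where they are. The same three atoms react in all six members, and the group on C1 stays attached throughout.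

Now I look at what differs. Only the group on C1 changes, and that group stands directly on a reacting atom. I can sort the members into two sets as drawn. Five members carry a benzene ring. The sixth, the tert-butyl member, has no ring: its C1 is bonded to a saturated carbon that bears three methyl groups.

Within the ring set, the phenyl member has nothing on the ring beyond hydrogens. The other four each add one group on the ring carbon across from C1. The 4-methoxyphenyl member has a methoxy group there, and the 4-methylphenyl member has a methyl group. The 4-chlorophenyl member has a chlorine atom, and the 4-nitrophenyl member has a nitro group. In these four, the change stands several bonds away from the reacting atoms. In the tert-butyl member, the branching begins at the atom next to C1.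

How high is the climb for these six? I need a convention before I can say. Unless something else is named, an energy here is an electronic energy at ωB97M-V/def2-TZVP on geometries from B3LYP-D3(BJ)/def2-SVP in the gas phase, and a barrier is counted from the reactant at its lowest located minimum.

I set the 4-methoxyphenyl member beside the phenyl member. The barrier in electronic energy above the reactant at its lowest located minimum at ωB97M-V/def2-TZVP//B3LYP-D3(BJ)/def2-SVP in the gas phase for the 4-methoxyphenyl member, 27.2 kcal/mol, is lower than that for the phenyl member, 28.3 kcal/mol.

Next I pair the tert-butyl member with the 4-nitrophenyl member. The barrier in electronic energy above the reactant at its lowest located minimum at ωB97M-V/def2-TZVP//B3LYP-D3(BJ)/def2-SVP in the gas phase for the tert-butyl member, 30.2 kcal/mol, and that for the 4-nitrophenyl member, 29.4 kcal/mol, are about the same.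

The remaining pair is the 4-methylphenyl member and the 4-chlorophenyl member. The barrier in electronic energy above the reactant at its lowest located minimum at ωB97M-V/def2-TZVP//B3LYP-D3(BJ)/def2-SVP in the gas phase for the 4-methylphenyl member, 27.9 kcal/mol, and that for the 4-chlorophenyl member, 28.2 kcal/mol, are about the same.

Across all six, the calculation spans a range of 3.0 kcal/mol between the lowest and the highest value of the barrier in electronic energy above the reactant at its lowest located minimum at ωB97M-V/def2-TZVP//B3LYP-D3(BJ)/def2-SVP in the gas phase in the series. Beside that stands a range of 3.8 kcal/mol between the lowest and the highest value of the barrier in electronic energy above the reactant at its lowest located minimum at B3LYP-D3(BJ)/def2-SVP in the gas phase in the series.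

Now I go back to my opening question. I will ask about one quantity at a time and keep them apart.

Does the reaction energy change from member to member along with the barrier? In rising order of the reaction energy in electronic energy between the separate, relaxed molecules of the two sides at ωB97M-V/def2-TZVP//B3LYP-D3(BJ)/def2-SVP in the gas phase: the 4-methoxyphenyl member, 25.5 kcal/mol, and the 4-chlorophenyl member, 25.9 kcal/mol, and the 4-methylphenyl member, 26.0 kcal/mol, and the 4-nitrophenyl member, 26.3 kcal/mol, and the phenyl member, 26.3 kcal/mol, about the same; the tert-butyl member, 28.9 kcal/mol.

Next comes a length. How long is Si5-C1 at the transition state in each member? In rising order of the length of Si5-C1 at the transition state: the 4-chlorophenyl member, 2.05 Å, and the 4-nitrophenyl member, 2.05 Å, and the 4-methoxyphenyl member, 2.06 Å, and the 4-methylphenyl member, 2.06 Å, and the phenyl member, 2.06 Å, about the same; the tert-butyl member, 2.10 Å.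

And Si5-O2, the other bond at silicon? The saddle points carry Si5-O2 at 1.80 Å at the transition state of the 4-methoxyphenyl member, Si5-O2 at 1.81 Å at the transition state of the phenyl member and Si5-O2 at 1.80 Å at the transition state of the tert-butyl member. The remaining three carry Si5-O2 at 1.83 Å at the transition state of the 4-nitrophenyl member, Si5-O2 at 1.81 Å at the transition state of the 4-methylphenyl member and Si5-O2 at 1.82 Å at the transition state of the 4-chlorophenyl member.

Lengths are one measure. How far has each bond come on its way from reactant to product? I fix the measure before I answer. Bond orders are Wiberg bond orders in the IAO basis, at B3LYP-D3(BJ)/def2-SVP.

I take the tert-butyl member now. Si5-O2 stands at 70% of its change in bond order at the transition state of the tert-butyl member, and Si5-C1 stands at 58% of its change in bond order.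

Then I turn to the 4-nitrophenyl member. Si5-O2 stands at 62% of its change in bond order at the transition state of the 4-nitrophenyl member, and Si5-C1 stands at 50% of its change in bond order.

The phenyl member comes next. Si5-O2 stands at 66% of its change in bond order at the transition state of the phenyl member, and Si5-C1 stands at 53% of its change in bond order.

Where on the path does each saddle point stand? I begin with the member that has no ring. The transition state of the tert-butyl member is late.

Then I check two of the ring members. The transition state of the 4-nitrophenyl member is central, and the transition state of the 4-methoxyphenyl member is central.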